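What can be read off the drawing before any number is trusted? In `Cl/[CH:4]=[CH:7]/[CH:3]=[CH2:5].Fc1c(F)c(F)c(C[CH:1]=[O:2])c(F)c1F>>Fc1c(F)c(F)c(C[C@@H:1]2[C@@H:4](Cl)[CH:7]=[CH:3][CH2:5][O:2]2)c(F)c1F` the diene runs C4, C7, C3, C5, and a chloro group sits on its end atom C4, while C5 is a bare methylene end. The other partner is an aldehyde with the reacting atoms C1 and O2, and C1 carries a methylene arm that ends in a pentafluorophenyl ring. In `O=[N+]([O-])/[CH:4]=[CH:7]/[CH:3]=[CH2:5].Fc1c(F)c(F)c(C[CH:1]=[O:2])c(F)c1F>>O=[N+]([O-])[C@H:4]1[CH:7]=[CH:3][CH2:5][O:2][C@@H:1]1Cc1c(F)c(F)c(F)c(F)c1F` a nitro group takes the place of the chloro group on C4, and the rest of the drawing stays the same. Two bonds form, C4-C1 and C5-O2, and on this exo path the reacting atoms make a ring of six atoms at the transition state. C7-C3 rises to a double bond, while C4-C7, C3-C5 and C1-O2 each drop to a single bond. The one change therefore stands directly on an atom that takes on a new bond.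

What should that change do? The forecaster reasoned that the carbonyl partner was electron-poor and that the diene would donate into it. It reasoned that the chloro group would give back by conjugation what it took by induction. The forecaster judged that diene about as nucleophilic as the parent. The nitro group should drain electron density from the whole diene, but the forecaster mistakenly singled out C4 in particular, whereas the group draws π density mainly from C7 and the far end C5. On that mistaken premise, the forecaster thought that an electron-poor C4 pressed against an electron-poor C1 would make that bond hard to form. The forecaster expected the chloro member to have the lower barrier, and it expected the nitro member to lie above it by a definite gap.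

Unless the sentence names something else, read every energy as electronic energy at ωB97M-V/def2-TZVP on geometries from B3LYP-D3(BJ)/def2-SVP in the gas phase and every barrier as measured from the separated molecules. The blind forecast that the chloro member would have the lower barrier does not hold: the barrier in electronic energy above the separated molecules at ωB97M-V/def2-TZVP//B3LYP-D3(BJ)/def2-SVP in the gas phase for the nitro member, 24.5 kcal/mol, is lower than that for the chloro member, 26.7 kcal/mol. On the size of the gap, the blind forecast of 4.0 kcal/mol for the gap by which the chloro member would lie below the other, both barriers taken in electronic energy above the separated molecules at ωB97M-V/def2-TZVP//B3LYP-D3(BJ)/def2-SVP in the gas phase, came out 6.2 kcal/mol too large. How do the two barriers stand in the calculation? There, the barrier in electronic energy above the separated molecules at ωB97M-V/def2-TZVP//B3LYP-D3(BJ)/def2-SVP in the gas phase of the nitro member lies 2.2 kcal/mol below that of the chloro member.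

What has to be known next is what each transition state looks like. The group stands on C4. The bond to ask about now is C4-C1, and the optimised structures show that C4-C1 at the transition state of the nitro member, 2.22 Å, is longer than that bond at the transition state of the chloro member, 2.15 Å. What of C5-O2, the bond at the unsubstituted end? Here C5-O2 at the transition state of the chloro member, 1.96 Å, is longer than that bond at the transition state of the nitro member, 1.91 Å.

Distances alone leave open how far each bond has come. By bond order is meant the Wiberg bond order in the IAO basis, at B3LYP-D3(BJ)/def2-SVP. In these terms, C4-C1 and C5-O2 are about equally far along at the transition state of the chloro member. Set side by side, the two members are about the same in the share of its change in bond order that C4-C1 has made and the share of its change in bond order that C5-O2 has made, all at the transition state. And where on the path do the saddle points stand? The calculation has it that the transition state is central in both members.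

Where does the step end? For the two products, the reaction energy in electronic energy between the separate, relaxed molecules of the two sides at ωB97M-V/def2-TZVP//B3LYP-D3(BJ)/def2-SVP in the gas phase for the nitro member, -27.9 kcal/mol, is higher than that for the chloro member, -29.6 kcal/mol. Does the order of the two barriers hang on the method? With the geometry method alone, the barrier in electronic energy above the separated molecules at B3LYP-D3(BJ)/def2-SVP in the gas phase for the nitro member, 17.5 kcal/mol, is lower than that for the chloro member, 19.5 kcal/mol.

And the C4-C1 distance at the transition state: does it go along with the barrier here?

In this pair the lower barrier in electronic energy above the separated molecules at ωB97M-V/def2-TZVP//B3LYP-D3(BJ)/def2-SVP in the gas phase goes with the longer C4-C1 distance at the transition state.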